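In `C[C:8](=[O:7])[C:3](c1ccoc1)=[C:1](C)[CH3:9]>>C/[C:8]([OH:7])=[C:3](\c1ccoc1)[C:1](C)=[CH2:9]`, the bond to make is H9-O7 and the bond to break is H9-C9.

As drawn, from left to right, this step is a [1,5] sigmatropic shift of hydrogen from a methyl group, cis to the carbonyl group, to the oxygen of an enone or enal, giving a dienol.

What is the reactant? It is the enone `C[C:8](=[O:7])[C:3](=[C:1](C)[CH3:9])c1ccoc1`. C8 carries the carbonyl oxygen O7 and a methyl group. C3, bonded to C8, carries a furan ring and stands double-bonded to C1. C1 carries two methyl groups, and C9 is the carbon of one of them, with H9 among its three hydrogens.

What happens to the bonds of the chain between C9 and O7? C9-C1 rises to a double bond. C1-C3 drops to a single bond. C3-C8 rises to a double bond. C8-O7 drops to a single bond.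

What is the product? It is the dienol `[CH2:9]=[C:1](C)/[C:3](=[C:8](/C)[OH:7])c1ccoc1`. O7 now bears the former H9 as a hydroxyl group on C8, which also carries its methyl group, and C9 is a methylene end with two hydrogens on C1.

Both barriers count from the reactant at its lowest located minimum, at B3LYP-D3(BJ)/def2-SVP in the gas phase, with geometries and harmonic frequencies of that level; in this class one molecule passes through the saddle point.

No vibration is ever at rest; what all of them keep at absolute zero is the zero-point energy, and its change enters the barrier.

This step's barrier: 26.8 kcal/mol in electronic energy, 24.0 kcal/mol with zero-point energy; the correction is -2.8 kcal/mol.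

The class is counted over 225 steps: their median correction is -2.6 kcal/mol, and four in five of them fall between -2.8 kcal/mol and -2.5 kcal/mol; the step told here lies at the lower end of that range.

The electronic barrier of a further step, lowered by 2.6 kcal/mol, estimates the barrier with zero-point energy; the margin, 0.2 kcal/mol, was enough for at least four in five counted steps.

Applied here the rule yields 24.2 kcal/mol, the calculation 24.0 kcal/mol; that leaves 0.2 kcal/mol, which is inside the margin.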